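What can be read off the drawing alone? The reactant `[H]/N=[CH:8]\[CH:3](C)[CH:4](C)/[CH:1]=[N:6]/[H]` is a chain with an imine group at each end. C8 is an imine carbon that carries H8 and is joined to C3. C3 bears a methyl group and is joined to C4, which bears a methyl group of its own. C4 is joined to C1, the carbon of the second imine, whose nitrogen is N6. The products are `C[CH:3]=[C:8]=N` and `C/[CH:4]=[CH:1]\[NH2:6]`.

Which bonds have to change? N6-H8 forms. H8-C8 breaks, and C4-C3 breaks, so the chain falls into two molecules. C3-C8 rises to a double bond, C1-C4 rises to a double bond, and N6-C1 drops to a single bond. The reacting atoms H8, C8, C3, C4, C1 and N6 make up a ring of six atoms at the transition state.

What would one expect from this alone? The forecaster reasoned that the methyl groups on C3 and C4 should weaken the central bond somewhat. It reasoned that N6 should accept the hydrogen willingly. Against that, the forecaster argued that the hydrogen would have to leave a strongly bound position on a doubly bonded carbon, and that the cumulated product should be poorly stabilised. The forecaster concluded that the climb would be demanding for a hydrogen shift of this type. On the sequence, the forecaster expected H8-C8 to lengthen before C4-C3 would stretch, with the nitrogen lone pair engaging H8. The forecaster assumed a product side above the reactant side, yet it judged that the transition state would be central. It pictured everything as happening in one stage through one transition state.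

Before any value can be weighed, its meaning has to be fixed: energies are given in electronic energy at B3LYP-D3(BJ)/def2-SVP in the gas phase, unless something else is named, and a barrier is counted from the minimum at the reactant end of the path. For the bonds, the bond orders are of Wiberg's kind, in the IAO basis and the charges are IAO charges.

Where do H8 and the central carbon pair stand near the start of the stretch? In the calculation, 5% into the stretch of the path in which the bonds change, the electronic energy at B3LYP-D3(BJ)/def2-SVP in the gas phase stands at 17.8 kcal/mol above the minimum at the reactant end of the path; N6-H8 is 1.80 Å long (bond order 0.06), H8-C8 is 1.09 Å long (0.86), C4-C3 is 1.67 Å long (0.93).

The next thing to know is the position of the top of the path, and how the same three bonds look there. The computed path answers that 66% into that stretch the energy stands at 64.8 kcal/mol; N6-H8 is 1.18 Å long (bond order 0.60), H8-C8 is 1.52 Å long (0.30), C4-C3 is 2.18 Å long (0.43). That is where the saddle point lies. Regarding its position: the blind forecast that the transition state would be central does not hold: judged by how far the bond changes have come, the transition state is late.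

Does one of the two breaking bonds go ahead of the other? The forecast that H8-C8 would change before C4-C3 along the path gets no firm call, as the numbers point both ways: near the start C4-C3 has already lengthened while H8-C8 has not, but by the saddle point H8-C8 has lost more of its bond order.

How many stages does the path have? The forecast that the path would run in one stage holds: the path has a single stage.

How high is the top? The path's own level yields a barrier of 64.8 kcal/mol in electronic energy above the minimum at the reactant end of the path at B3LYP-D3(BJ)/def2-SVP in the gas phase. A second functional on the same geometries provides a barrier of 74.2 kcal/mol in electronic energy above the minimum at the reactant end of the path at ωB97M-V/def2-TZVP//B3LYP-D3(BJ)/def2-SVP in the gas phase. As for the height, the blind forecast of 45.0 kcal/mol for the barrier in electronic energy above the minimum at the reactant end of the path at B3LYP-D3(BJ)/def2-SVP in the gas phase was 19.8 kcal/mol too low.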